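`C[c:5]1[n:3][n:4][n:9](-c2cccc(C#N)c2)[n:8]1`

The five-membered ring of the reactant holds one carbon, C5, and four nitrogens, N3, N4, N9 and N8. A methyl group sits on C5, and N8 and N3 are its two ring neighbours. An aryl ring sits on N9, between N4 and N8, and carries a cyano group in the meta position. The reaction as drawn is `C[c:5]1[n:3][n:4][n:9](-c2cccc(C#N)c2)[n:8]1>>C[C:5]#[N+:8][N-:9]c1cccc(C#N)c1.[N:3]#[N:4]`. Both C5-N3 and N9-N4 break, N3 and N4 depart as dinitrogen, and the chain of C5, N8 and N9 stays behind with both substituents. As drawn, from left to right, this step is a loss of dinitrogen from a 2,5-disubstituted tetrazole to a nitrile imine.

What should such a ring opening cost? The forecaster reasoned that opening the intact six-electron ring would sacrifice its stabilization and two sigma bonds. It reasoned that repayment would come from the triple bond of dinitrogen and from a triple bond between C5 and N8. The forecaster expected the methyl group to give slight help to the nitrilium-like carbon. It expected the aryl ring to spread the negative charge developing on N9, and that would lower both the barrier and the reaction energy. The meta cyano group should add a small further effect of the same kind. The forecaster reasoned that the reaction energy should remain uphill even with dinitrogen formed, given the lost ring and the charge separation left in the product.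

How high is the climb, then? Unless something else is named, an energy here is an electronic energy at ωB97M-V/def2-TZVP on geometries from B3LYP-D3(BJ)/def2-SVP in the gas phase, and a barrier is counted from the minimum at the reactant end of the path. The calculation gives a barrier of 44.7 kcal/mol in electronic energy above the minimum at the reactant end of the path at ωB97M-V/def2-TZVP//B3LYP-D3(BJ)/def2-SVP in the gas phase. The blind forecast of 42.0 kcal/mol for the barrier in electronic energy above the minimum at the reactant end of the path at ωB97M-V/def2-TZVP//B3LYP-D3(BJ)/def2-SVP in the gas phase came out 2.7 kcal/mol too low.

The same saddle point can be priced by other methods. With the saddle point and the minima on both sides kept as optimised at B3LYP-D3(BJ)/def2-SVP, the barrier in electronic energy above the minimum at the reactant end of the path in the gas phase comes to 37.3 kcal/mol at B3LYP-D3(BJ)/def2-SVP, 36.7 kcal/mol at B3LYP/6-31G(d), 33.9 kcal/mol at B3LYP-D3(BJ)/def2-TZVP, 42.9 kcal/mol at M06-2X/6-311+G(d,p) and 44.7 kcal/mol at ωB97M-V/def2-TZVP. Three comparisons start from the method that supplied the geometries. The first drops the dispersion term and changes the basis set: going from B3LYP-D3(BJ)/def2-SVP to B3LYP/6-31G(d)//B3LYP-D3(BJ)/def2-SVP, in electronic energy in the gas phase, moves the barrier, counted from the minimum at the reactant end of the path, by 0.7 kcal/mol, which counts as about the same. The second enlarges the basis set alone: going from B3LYP-D3(BJ)/def2-SVP to B3LYP-D3(BJ)/def2-TZVP//B3LYP-D3(BJ)/def2-SVP, in electronic energy in the gas phase, lowers the barrier, counted from the minimum at the reactant end of the path, by 3.4 kcal/mol. The third replaces the functional and the basis set: going from B3LYP-D3(BJ)/def2-SVP to M06-2X/6-311+G(d,p)//B3LYP-D3(BJ)/def2-SVP, in electronic energy in the gas phase, raises the barrier, counted from the minimum at the reactant end of the path, by 5.6 kcal/mol.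

Four comparisons with a continuum medium come next, two for each solvent. For the polar solvent, going from the gas phase to a conductor-like polarizable continuum model of acetonitrile at B3LYP-D3(BJ)/def2-SVP, in electronic energy, moves the barrier, counted from the minimum at the reactant end of the path, by 1.0 kcal/mol, which counts as about the same, and going from the gas phase to the SMD (solvation model based on density) continuum model of acetonitrile at B3LYP-D3(BJ)/def2-SVP, in electronic energy, raises the barrier, counted from the minimum at the reactant end of the path, by 1.8 kcal/mol. For the second solvent, going from the gas phase to a conductor-like polarizable continuum model of toluene at B3LYP-D3(BJ)/def2-SVP, in electronic energy, moves the barrier, counted from the minimum at the reactant end of the path, by 0.6 kcal/mol, which counts as about the same, and going from the gas phase to the SMD (solvation model based on density) continuum model of toluene at B3LYP-D3(BJ)/def2-SVP, in electronic energy, raises the barrier, counted from the minimum at the reactant end of the path, by 1.3 kcal/mol.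

Where does the step lead? The step has a 15.9 kcal/mol reaction energy in electronic energy between the minima at the two ends of the path at B3LYP-D3(BJ)/def2-SVP in the gas phase. Its end point shows a 17.4 kcal/mol reaction energy in electronic energy between the minima at the two ends of the path at ωB97M-V/def2-TZVP//B3LYP-D3(BJ)/def2-SVP in the gas phase. The blind forecast of 24.0 kcal/mol for the reaction energy in electronic energy between the minima at the two ends of the path at ωB97M-V/def2-TZVP//B3LYP-D3(BJ)/def2-SVP in the gas phase came out 6.6 kcal/mol too high.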